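`CC[N+:6](=[CH2:4])[O-:1].C[C:7]([N+](=O)[O-])=[CH2:3]>>CC[N:6]1[CH2:4][C@@:7](C)([N+](=O)[O-])[CH2:3][O:1]1`

`C=CC[N+:6](=[CH2:4])[O-:1].C[C:7]([N+](=O)[O-])=[CH2:3]>>C=CC[N:6]1[CH2:4][C@@:7](C)([N+](=O)[O-])[CH2:3][O:1]1`

Read from left to right, both reactions drawn here are of one class: each is a 1,3-dipolar cycloaddition of a nitrone to an alkene.

The ethyl member and the allyl member share one alkene, in which a C7-C3 double bond joins a terminal methylene carbon, C3, to C7, and C7 carries a methyl group and a nitro group. Both nitrones also share one core: a methylene carbon, C4, doubly bonded to a positively charged nitrogen, N6, which is singly bonded to a negatively charged oxygen, O1. Two bonds form, C4-C7 and O1-C3, and no bond breaks. C4-N6 drops to a single bond, and C7-C3 drops to a single bond. The one group that is changed stands on N6: an ethyl group in the ethyl member, an allyl group in the allyl member. N6 receives no new bond itself; it lies next to C4 and O1, the two nitrone atoms that do. The carbon-carbon double bond of the allyl group lies further off and stands unchanged in the product. Each product is a ring of five atoms, running N6, C4, C7, C3, O1 and back to N6, with the methyl and nitro groups on C7.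

The kind of energy and the medium stay the same throughout: electronic energy, in the gas phase; for either member a barrier is the height above the separated molecules; gaps of 1.0 kcal/mol or less are left uncalled; both levels use one set of geometries, optimised at B3LYP-D3(BJ)/def2-SVP. The barriers at M06-2X/def2-TZVP are 5.9 kcal/mol for the ethyl member and 4.7 kcal/mol for the allyl member, a gap of 1.2 kcal/mol with the allyl member as the lower. The ethyl member's barrier stands at 6.0 kcal/mol and the allyl member's at 4.8 kcal/mol at ωB97M-V/def2-TZVP, a gap of 1.2 kcal/mol with the allyl member as the lower. The change from M06-2X/def2-TZVP to ωB97M-V/def2-TZVP moves the ethyl member's barrier by +0.1 kcal/mol and the allyl member's by +0.1 kcal/mol; the gap, the allyl member's barrier less the ethyl member's, stays at -1.2 kcal/mol: unchanged to the tenth. Taking the counted pairs of the class together, 268 pairs of 330 reactions, a single barrier moves by a median of 0.7 kcal/mol, the gap of a pair by a median of 0.2 kcal/mol, signs left aside; eight of ten gaps stay within 0.5 kcal/mol; counted over the 170 pairs whose gap is called at M06-2X/def2-TZVP: the same order at ωB97M-V/def2-TZVP in 159, the other order in none, too close to call in 11; this pair is one of those counted. Should a further pair of this class come up, the gap at M06-2X/def2-TZVP stands for the gap at ωB97M-V/def2-TZVP, give or take 0.5 kcal/mol in eight cases of ten; a single barrier is another matter: its median move, 0.7 kcal/mol, is at least twice the gap's, 0.2 kcal/mol; the 0.5 kcal/mol comes from the spread of the gaps' moves and says nothing of the error of either level. Worked on this pair: a move of 0.0 kcal/mol, within the allowance of 0.5 kcal/mol; the order of the two holds, with the allyl member the lower at M06-2X/def2-TZVP as at ωB97M-V/def2-TZVP.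

How often such an estimate holds was counted on some computed cases of the class; for further cases it may hold less often.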